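The forecaster reasoned that the imine nitrogen would attack the carbonyl carbon of the aldehyde while the formyl hydrogen shifted over to the imine carbon. Before going through that reasoning, I want the drawn structures straight for myself.

The reactants are the imine `CC1(/[CH:2]=[N:6]/C)CO1` and the aldehyde `O=[CH2:3]`. The product is one molecule, `CC1([CH2:2][N:6](C)[CH:3]=O)CO1`. Written out whole: `CC1(/[CH:2]=[N:6]/C)CO1.O=[CH2:3]>>CC1([CH2:2][N:6](C)[CH:3]=O)CO1`. Reading the labels: C2-H3 forms, N6-C3 forms, and C3-H3 breaks. C2-N6 is drawn double in the imine and drops to a single bond in the product. C2, N6, C3 and H3 are the reacting atoms, so the transition state holds a ring of four atoms.

Now the forecast on the barrier. The forecaster judged the nitrogen of a neutral imine to be a weak nucleophile. It reasoned that the aldehyde was unactivated, and that nothing acidic or basic would be around to loosen the formyl carbon-hydrogen bond. The forecaster thought that a four-centre arrangement would be poorly aligned, with the hydrogen expected to move almost perpendicular to the new nitrogen-carbon bond. The forecaster concluded that the barrier should be high even though it expected the product to lie well below the reactants.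

On the look of the transition state, the forecaster argued that a strongly stabilised product should keep the saddle point from being late. It reasoned that the four-membered ring would force the hydrogen to sit roughly between its two carbons. The forecaster guessed a central transition state. It expected H3 to be somewhat closer to C3 than to C2, with both distances expected to be stretched beyond a normal carbon-hydrogen bond.

Next, the saddle point as calculated, geometry ahead of energies. The calculation gives 1.48 Å for C2-H3 and 1.83 Å for N6-C3 and 1.31 Å for C3-H3 at the transition state. A note on terms for the electronic side: by bond order is meant the Wiberg bond order in the IAO basis, by charge the IAO charge, at B3LYP-D3(BJ)/def2-SVP on the data set's geometries. On how far each has come: C2-H3 has made 35% of its change in bond order at the transition state, N6-C3 has made 42% of its change in bond order, and C3-H3 has made 45% of its change in bond order. For the ring as a whole, on average the three forming and breaking bonds stand at 41% of their change in bond order, and the calculation gives a synchronicity of 0.93 at the transition state. The fourth ring bond appears as C2-N6 with a bond order of 1.23 at the transition state. For the charges the calculation gives H3 with a charge of 0.07 e, C3 with a charge of 0.21 e and N6 with a charge of -0.36 e.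

Energies need a convention: the level is B3LYP-D3/TZVP in the gas phase and the energies are given in electronic energy, unless something else is named; a barrier is counted from the separate reactants, each as the data set optimised it on its own. The energies are the RGD1 data set's own, at B3LYP-D3/TZVP; the set assigned the saddle point to this reaction with a trained classifier and reports no path followed from it at a DFT level; bond orders and charges are ours, at B3LYP-D3(BJ)/def2-SVP on the data set's geometries. For the forward direction the calculation gives a barrier of 48.7 kcal/mol in electronic energy at B3LYP-D3/TZVP in the gas phase (above the separate reactants, each as the data set optimised it on its own). Between the two sides it gives a reaction energy of -39.7 kcal/mol in electronic energy at B3LYP-D3/TZVP in the gas phase (between the molecules of the two sides, each as the data set optimised it on its own). For the way back it gives a reverse barrier of 88.4 kcal/mol in electronic energy at B3LYP-D3/TZVP in the gas phase (above the product as the data set optimised it on its own).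

The verdicts, item by item. On the height: the blind forecast of 34.0 kcal/mol for the barrier in electronic energy at B3LYP-D3/TZVP in the gas phase (above the separate reactants, each as the data set optimised it on its own) came out 14.7 kcal/mol too low. On the character of the saddle point: the blind forecast that the transition state would be central holds: the saddle point is central. On the new bond to hydrogen: the blind forecast of 1.42 Å for C2-H3 at the transition state came out 0.06 Å too short, which counts as a hit. On the old bond to hydrogen: the forecast of 1.28 Å for C3-H3 came out 0.03 Å too short, which counts as a hit.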